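The forecaster thought first of a nitrogen closing onto the middle carbon of an allene. I start from the same drawing, `C=C([CH:3]=[C:5]=[CH2:8])[NH:1]C`. N1 carries a methyl group and a hydrogen. It sits on a carbon that also bears a methylene group and C3. C3 is joined to C5, and C5 to the terminal methylene C8. The product is `C=C1[CH-:3][C:5](=[CH2:8])[NH+:1]1C`. I count its ring: four atoms. Nitrogen is drawn with a positive charge, C3 with a negative one. The one new bond is N1-C5. Nothing breaks.

Now the forecast, step by step. The forecaster reasoned that the lone pair on nitrogen would be shared with the neighbouring double bond. It reasoned that pulling this pair toward the allene carbon would cost energy. The forecaster pictured a pinched approach inside so small a ring. The forecaster judged the separated charges of the product to be the heaviest cost, since no surroundings would steady them. It expected the product to lie above the reactant for that reason. The forecaster inferred that the saddle point should therefore come late and should already look like the closed ring. The new bond was expected to be short at that point, close to its final length. The barrier was expected to be high.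

I turn to the geometry. At the saddle point the calculation gives N1-C5 at 1.85 Å at the transition state. The closed ring has N1-C5 at 1.52 Å at the product end of the path. So the bond at the saddle point is longer than the words "close to its final length" suggest.

Next I ask how much bonding there is. A convention comes with that: by bond order is meant the Wiberg bond order in the IAO basis, by charge the IAO charge, at B3LYP-D3(BJ)/def2-SVP. The calculation gives a bond order of 0.53 for N1-C5 at the transition state. On the scale of the whole change, N1-C5 has made 60% of its change in bond order. The two allene bonds come with a bond order of 1.50 for C5-C3 and a bond order of 1.73 for C5-C8.

Where does the charge go? I look at nitrogen. The calculation gives a charge of -0.32 e on N1 at the reactant end of the path, then a charge of -0.19 e on N1 at the transition state. I look at the attacked carbon. It shows a charge of 0.01 e on C5 at the reactant end of the path, then a charge of 0.14 e on C5 at the transition state.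

How is the path shaped? In the calculation the path runs in one stage.

Now the energies. I fix the convention: what follows is electronic energy at ωB97M-V/def2-TZVP on geometries from B3LYP-D3(BJ)/def2-SVP in the gas phase wherever nothing else is named, with each barrier counted from the minimum at the reactant end of the path. For the closure the calculation gives a barrier of 43.9 kcal/mol in electronic energy above the minimum at the reactant end of the path at ωB97M-V/def2-TZVP//B3LYP-D3(BJ)/def2-SVP in the gas phase. For the ring against the open chain it gives a reaction energy of 32.2 kcal/mol in electronic energy between the minima at the two ends of the path at ωB97M-V/def2-TZVP//B3LYP-D3(BJ)/def2-SVP in the gas phase.

I go through the guesses one at a time. On the distance: the blind forecast of 1.85 Å for N1-C5 at the transition state came out exactly right, which counts as a hit. On the place of the saddle point: the blind forecast that the transition state would be late holds: the saddle point is late. On the height of the climb: the blind forecast of 38.0 kcal/mol for the barrier in electronic energy above the minimum at the reactant end of the path at ωB97M-V/def2-TZVP//B3LYP-D3(BJ)/def2-SVP in the gas phase came out 5.9 kcal/mol too low.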